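The groups around the reacting atoms can be read straight off the drawn reaction, `O=C[C@]1(c2ccccc2)C[C@H:5]2[CH:2]=[CH:7][C@@H:1]1[C:3](=O)[O:9]2>>O=[C:3]=[O:9].O=C[C@]1(c2ccccc2)C[CH:5]=[CH:2][CH:7]=[CH:1]1`. The structure on the left is a bridged lactone with two bridgehead carbons, C1 and C5, each bearing one hydrogen and joined by three bridges of two atoms each. The first bridge is the alkene unit of C2 and C7, with C7 on C1 and C2 on C5. The second is the lactone unit: the carbonyl carbon C3 stands on C1, and the ring oxygen O9 stands on C5. The third is a carbon bridge, with a methylene group on C5 and a quaternary carbon on C1. That quaternary carbon bears the formyl group and the phenyl group, so both groups sit next to C1 and neither stands on a labelled atom.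

The two bonds that tie the lactone unit to the bridgeheads are of different kinds: C1-C3 joins carbon to carbon, and C5-O9 joins carbon to oxygen. On the right stand carbon dioxide and a six-membered carbocycle. The six ring carbons, namely C1, C7, C2, C5, the methylene carbon and the quaternary carbon, already form a ring in the lactone, and that ring survives. C1-C3 breaks and C5-O9 breaks, which releases the lactone unit as carbon dioxide, and O9-C3 rises to a double bond. In the ring, C1-C7 rises to a double bond, C2-C5 rises to a double bond, and C7-C2 drops to a single bond. The product ring thus holds a conjugated diene that runs from C1 to C5, with the quaternary carbon at one end and the methylene group at the other. No bond of the formyl or phenyl group changes. How high is the barrier to this loss of carbon dioxide?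

Each number in a solvent rests on single points at the gas-phase geometries, in electronic energy at B3LYP-D3(BJ)/def2-SVP, and is set against the gas phase; the barrier is counted from the minimum at the reactant end of the path; up to 0.5 kcal/mol counts as about the same. The calculation finds a barrier of 31.4 kcal/mol in the gas phase for this step. In acetonitrile the conductor-like model lowers the barrier by 2.1 kcal/mol and SMD lowers it by 1.8 kcal/mol. In toluene the conductor-like model lowers the barrier by 1.0 kcal/mol and SMD lowers it by 0.9 kcal/mol. In the conductor-like model the barrier comes out 1.1 kcal/mol lower in acetonitrile than in toluene. Charges are IAO charges. The labelled atoms are the bridgeheads C1 and C5, the alkene carbons C2 and C7, the carbonyl carbon C3 and the ring oxygen O9; at them C1-C3 and C5-O9 break, C1-C7, C2-C5 and O9-C3 rise to double bonds, and C7-C2 drops to a single bond. Signs aside, the labelled atoms bear about as much charge at the transition state as at the reactant end of the path. In every 100 steps computed alike whose labelled atoms bear about as much charge, signs aside, at the transition state, acetonitrile in the conductor-like model lowers the barrier in 47, raises it in 18 and leaves it about the same in 35: this step belongs to the 47 with the lower barrier; in SMD acetonitrile lowers this step's barrier.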